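`FC(F)(F)[C:6]1=[CH:2][C@@H:5](C2CC2)[O:9]1>>FC(F)(F)[C:6](/[CH:2]=[CH:5]/C1CC1)=[O:9]`

`COC[C@@H:5]1[CH:2]=[C:6](C(F)(F)F)[O:9]1>>COC/[CH:5]=[CH:2]/[C:6](C(F)(F)F)=[O:9]`

Each of the two reactions drawn here, read from left to right, is a four-electron ring opening of a 2H-oxete.

The cyclopropyl member and the methoxymethyl member share one core: a four-membered ring of one oxygen and three carbons, with one double bond in the ring and a trifluoromethyl group on that double bond. Labels, good for both: O9 is the ring oxygen, bonded to C6 and to C5. C6 carries the trifluoromethyl group and is double-bonded to C2, which has one hydrogen. C5 is the saturated ring carbon, a stereocentre with one hydrogen, and it closes the ring back to O9.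

One bond breaks: O9-C5, and the ring opens there. No new pair of atoms gets bonded. The rest is a reshuffle along the chain: O9-C6 rises to a double bond, C2-C5 rises to a double bond, C6-C2 drops to a single bond.

The one change between the two is the group on C5: a cyclopropyl ring in the cyclopropyl member, a methoxymethyl group, attached through its methylene carbon, in the methoxymethyl member. Either way the group sits directly on a reacting atom, at one end of the breaking bond.

Each product is an open-chain trifluoromethyl ketone with C6 as the carbonyl carbon, and the double bond C2-C5 is drawn trans, with the varied group on C5.

One set of geometries, from the gas phase, serves both media; which barrier is the lower is said only for gaps over 1.0 kcal/mol; the zero of both barriers is the reactant at its lowest located minimum; the barriers are given in electronic energy, all of them at B3LYP-D3(BJ)/def2-SVP.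

In the gas phase, the cyclopropyl member has a barrier of 17.5 kcal/mol and the methoxymethyl member one of 22.4 kcal/mol; the gap is 4.9 kcal/mol, and the lower barrier is the cyclopropyl member's.

In a conductor-like polarizable continuum model of acetonitrile the barrier is 14.7 kcal/mol for the cyclopropyl member and 20.3 kcal/mol for the methoxymethyl member; between the two lies a gap of 5.6 kcal/mol, the cyclopropyl member being the lower.

The barriers move by -2.8 kcal/mol for the cyclopropyl member and by -2.1 kcal/mol for the methoxymethyl member between the gas phase and the conductor-like model of acetonitrile; the gap between the two, counted as the methoxymethyl member's barrier less the cyclopropyl member's, changes from +4.9 kcal/mol to +5.6 kcal/mol, by 0.7 kcal/mol.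

For the 367 pairs counted in this class, which 263 reactions make up, a barrier's move has a median size of 1.8 kcal/mol, a gap's move one of 0.4 kcal/mol, and eight of ten gaps move by no more than 0.9 kcal/mol; where the gap is called in the gas phase, in 295 pairs, the order holds in the conductor-like model of acetonitrile in 286, turns in none and is too close to call in 9; this pair is among those counted.

Where a further pair of the class comes in, what the gap is in the gas phase serves as the estimate in the conductor-like model of acetonitrile, and eight of ten stay within 0.9 kcal/mol of that; against a gap's 0.4 kcal/mol, a barrier's own median move is 1.8 kcal/mol: twice as much or more; none of these numbers says how accurate the continuum model is.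

This pair's own move of the gap, 0.7 kcal/mol, lies within the 0.9 kcal/mol that covers eight cases of ten; the cyclopropyl member has the lower barrier in the gas phase and in the conductor-like model of acetonitrile alike: the order holds.

How often such an estimate holds was counted on some computed cases of the class; for further cases it may hold less often.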